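`FC(F)(F)[C:3]([CH:1]=[C:10]=[O:8])=[O:7].C[C:9](CC(F)(F)F)=[O:5]`

We change one thing on the board: the group on C3 is trifluoromethyl in `O=C=CC(=O)C(F)(F)F` and methyl in `CC(=O)C=C=O`. Both members react with the same molecule, `CC(=O)CC(F)(F)F`, and we write the trifluoromethyl member out in full: `FC(F)(F)[C:3]([CH:1]=[C:10]=[O:8])=[O:7].C[C:9](CC(F)(F)F)=[O:5]>>C[C@:9]1(CC(F)(F)F)[O:7][C:3](C(F)(F)F)=[CH:1][C:10](=[O:8])[O:5]1`. Reading the labels, O7 bonds to C9 and O5 bonds to C10, two new bonds. Then C3-C1 rises to a double bond, while O7-C3, C1-C10 and C9-O5 each drop to a single bond. The drawn product holds a six-membered ring.

Where does our change sit? The group stands on C3, an atom bonded to O7, and O7 is an atom that gains a new bond. C3 itself gains no new bond, though its links to C1 and O7 both change. So we have three questions for the board. What does swapping the group do to the barrier? What happens at O7-C9, the new bond one atom along from C3? And what happens at the other new bond, C10-O5?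

For the energies, what follows is electronic energy at ωB97M-V/def2-TZVP on geometries from B3LYP-D3(BJ)/def2-SVP in the gas phase wherever nothing else is named, with each barrier counted from the separated molecules. On the barrier, the calculation finds that going from the methyl member to the trifluoromethyl member lowers the barrier in electronic energy above the separated molecules at ωB97M-V/def2-TZVP//B3LYP-D3(BJ)/def2-SVP in the gas phase by 1.2 kcal/mol, from 3.2 kcal/mol to 2.0 kcal/mol.

Now we look at each transition state, beginning with the bond at O7. The optimised structures have O7-C9 at 2.25 Å at the transition state of the trifluoromethyl member and O7-C9 at 2.22 Å at the transition state of the methyl member. How far has this bond come? To talk about that we need bond orders, and the bond orders are of Wiberg's kind, in the IAO basis, at B3LYP-D3(BJ)/def2-SVP. In these terms, the share of its change in bond order that O7-C9 has made at the transition state of the methyl member, 16%, and that at the transition state of the trifluoromethyl member, 15%, are about the same.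

We turn to C10-O5, the bond from the oxygen of the second molecule to C10. C10-O5 at the transition state of the trifluoromethyl member, 1.91 Å, is shorter than that bond at the transition state of the methyl member, 1.99 Å. Its progress in the two structures is next: C10-O5 stands at 32% of its change in bond order at the transition state of the trifluoromethyl member, and C10-O5 stands at 27% of its change in bond order at the transition state of the methyl member.

Let us set the two new bonds side by side within each structure. O7-C9 at the transition state of the trifluoromethyl member, 2.25 Å, is longer than C10-O5, 1.91 Å, and O7-C9 at the transition state of the methyl member, 2.22 Å, is longer than C10-O5, 1.99 Å.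

Where on the path do these saddle points stand? The transition state is early in both members.

Where does the step end? The reaction energy in electronic energy between the separate, relaxed molecules of the two sides at ωB97M-V/def2-TZVP//B3LYP-D3(BJ)/def2-SVP in the gas phase for the methyl member, -29.7 kcal/mol, is lower than that for the trifluoromethyl member, -27.2 kcal/mol.

And the bond lengths at the transition state?

In this pair the lower barrier in electronic energy above the separated molecules at ωB97M-V/def2-TZVP//B3LYP-D3(BJ)/def2-SVP in the gas phase goes with the shorter C10-O5 distance at the transition state.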